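`c1ccc([N+:6](=[CH2:9])[O-:7])cc1.FC(F)(F)OC[C:1]#[CH:3]`

How high is the barrier of this step, when I keep seeing different numbers for one saddle point?

Start with the structures. C9 is a bare methylene end, double-bonded to N6, and N6 carries O7 and the phenyl group. On the other partner, C3 is the terminal alkyne carbon with its one hydrogen, and C1 carries a methylene group linked to the trifluoromethoxy group. The reaction as drawn is `c1ccc([N+:6](=[CH2:9])[O-:7])cc1.FC(F)(F)OC[C:1]#[CH:3]>>FC(F)(F)OC[C:1]1=[CH:3][CH2:9][N:6](c2ccccc2)[O:7]1`. The step drawn here, read from left to right, is a 1,3-dipolar cycloaddition of a nitrone to an alkyne. C9-C3 and O7-C1 form, so a five-membered ring closes, C9-N6 drops to a single bond, and C1-C3 drops from a triple to a double bond.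

The forecaster reasoned that conjugation of the phenyl group with the nitrone would raise the barrier somewhat. The forecaster judged the alkyne unactivated apart from the remote inductive pull of the ether. The forecaster concluded that the pair would be poorly matched electronically. The forecaster expected the step to run downhill because two pi bonds would become two sigma bonds. The forecaster mistakenly argued that the new ring with its double bond would be less stabilizing than the saturated ring from an alkene, when in fact addition to an alkyne generally releases more energy.

Now to the energies. The setting, unless another is named: electronic energy, ωB97M-V/def2-TZVP//B3LYP-D3(BJ)/def2-SVP, the gas phase, with a barrier measured from the separated molecules. The calculation gives a 6.3 kcal/mol barrier at ωB97M-V/def2-TZVP//B3LYP-D3(BJ)/def2-SVP in the gas phase, in electronic energy, above the separated molecules. The blind forecast of 14.0 kcal/mol for the barrier in electronic energy above the separated molecules at ωB97M-V/def2-TZVP//B3LYP-D3(BJ)/def2-SVP in the gas phase lies 7.7 kcal/mol over the calculated value.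

With zero-point energy the saddle point stands at a 7.2 kcal/mol barrier at ωB97M-V/def2-TZVP//B3LYP-D3(BJ)/def2-SVP in the gas phase, in electronic energy with zero-point energy, above the separated molecules. Enthalpy comes next, with a 6.9 kcal/mol barrier at ωB97M-V/def2-TZVP//B3LYP-D3(BJ)/def2-SVP in the gas phase, in enthalpy, above the separated molecules.

The free energy of activation is the Gibbs free energy of the transition state minus that of the starting state, at a chosen temperature and standard state. The harmonic treatment gives a 19.5 kcal/mol barrier at ωB97M-V/def2-TZVP//B3LYP-D3(BJ)/def2-SVP in the gas phase, in free energy (harmonic, 1 atm), above the separated molecules. With the low modes treated after Grimme, the figure is a 20.9 kcal/mol barrier at ωB97M-V/def2-TZVP//B3LYP-D3(BJ)/def2-SVP in the gas phase, in free energy (low modes after Grimme, 1 atm), above the separated molecules. With the standard state changed as well, the figure is a 19.0 kcal/mol barrier at ωB97M-V/def2-TZVP//B3LYP-D3(BJ)/def2-SVP in the gas phase, in free energy (low modes after Grimme, 1 M), above the separated molecules.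

So far every count began at the separated molecules. The two partners also form a complex at the reactant end of the path, and from that zero the calculation has a 12.9 kcal/mol barrier at ωB97M-V/def2-TZVP//B3LYP-D3(BJ)/def2-SVP in the gas phase, in electronic energy, above the complex of the two partners. In free energy, the same zero yields a 14.8 kcal/mol barrier at ωB97M-V/def2-TZVP//B3LYP-D3(BJ)/def2-SVP in the gas phase, in free energy (low modes after Grimme, 1 M), above the complex of the two partners.

And how far apart do the two zeros lie? Counted from the complex of the two partners the barrier in electronic energy at B3LYP-D3(BJ)/def2-SVP in the gas phase is 8.2 kcal/mol higher than counted from the separated molecules. The depth of the complex is no sharp number here: in a double-zeta basis close partners borrow each other's basis functions, and that lowers both the complex and the transition state by a few kcal/mol against the separated molecules.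

Where does the step lead? The path shows a -48.7 kcal/mol reaction energy at B3LYP-D3(BJ)/def2-SVP in the gas phase, in electronic energy, between the minima at the two ends of the path. The same path shows a -49.3 kcal/mol reaction energy at ωB97M-V/def2-TZVP//B3LYP-D3(BJ)/def2-SVP in the gas phase, in electronic energy, between the minima at the two ends of the path. The full step shows a -57.1 kcal/mol reaction energy at ωB97M-V/def2-TZVP//B3LYP-D3(BJ)/def2-SVP in the gas phase, in electronic energy, between the separate, relaxed molecules of the two sides. The blind forecast of -40.0 kcal/mol for the reaction energy in electronic energy between the separate, relaxed molecules of the two sides at ωB97M-V/def2-TZVP//B3LYP-D3(BJ)/def2-SVP in the gas phase lies 17.1 kcal/mol over the calculated value.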